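`CC(C)(C)[C:6](/[CH:9]=[CH:3]\[O:7][C:4](C)=O)=[O:8]`

A: In the reactant a tert-butyl group sits on C6, beside the ketone oxygen O8, and an acetyl group sits on O7, the oxygen on C3.

B: Draw the whole step.

A: `CC(C)(C)[C:6](/[CH:9]=[CH:3]\[O:7][C:4](C)=O)=[O:8]>>CC(C)(C)/[C:6](=[CH:9]/[CH:3]=[O:7])[O:8][C:4](C)=O`

B: What kind of step is that?

A: As drawn, from left to right, this step is a 1,5-shift of an acyl group between the two oxygens of an enol ester of a 1,3-dicarbonyl compound.

B: Which bonds change?

A: O8-C4 forms and O7-C4 breaks. Along the backbone, C6-C9 rises to a double bond and C3-O7 rises to a double bond, while O8-C6 drops to a single bond and C9-C3 drops to a single bond.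

B: What should that cost, judged from the structures alone?

A: The forecaster reasoned that O8 would be a rather weak nucleophile toward the neutral ester carbon C4. It reasoned that this attack would cost a fair amount of energy. The forecaster expected continuous electron flow along the backbone to ease that cost.

B: And the balance between the two ends?

A: The forecaster reasoned that a ketone carbonyl would be intrinsically more stable than an aldehyde carbonyl. It expected a further cost from placing the tert-butyl group beside the ester oxygen on one alkene carbon. A more substituted double bond should repay only part of that. The forecaster concluded that the step should be uphill on balance.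

B: Now the barrier itself.

A: The level is ωB97M-V/def2-TZVP//B3LYP-D3(BJ)/def2-SVP in the gas phase and the energies are given in electronic energy, unless something else is named; a barrier is counted from the reactant at its lowest located minimum. The calculation gives a barrier in electronic energy above the reactant at its lowest located minimum at ωB97M-V/def2-TZVP//B3LYP-D3(BJ)/def2-SVP in the gas phase that comes to 16.0 kcal/mol. The blind forecast of 31.0 kcal/mol for the barrier in electronic energy above the reactant at its lowest located minimum at ωB97M-V/def2-TZVP//B3LYP-D3(BJ)/def2-SVP in the gas phase was 15.0 kcal/mol too high.

B: How far does that number move with the kind of energy?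

A: Zero-point energy gives a barrier in electronic energy with zero-point energy above the reactant at its lowest located minimum at ωB97M-V/def2-TZVP//B3LYP-D3(BJ)/def2-SVP in the gas phase that comes to 15.7 kcal/mol. Enthalpy shows a barrier in enthalpy above the reactant at its lowest located minimum at ωB97M-V/def2-TZVP//B3LYP-D3(BJ)/def2-SVP in the gas phase that comes to 14.9 kcal/mol. Harmonic free energy brings a barrier in free energy (harmonic, 1 atm) above the reactant at its lowest located minimum at ωB97M-V/def2-TZVP//B3LYP-D3(BJ)/def2-SVP in the gas phase that comes to 18.0 kcal/mol.

B: And the low modes?

A: In the treatment after Grimme, each vibration's entropy lies between that of a harmonic oscillator and that of a free rotor, the softer vibrations closer to the rotor, while zero-point energy and enthalpy stay harmonic. With that treatment the calculation has a barrier in free energy (low modes after Grimme, 1 atm) above the reactant at its lowest located minimum at ωB97M-V/def2-TZVP//B3LYP-D3(BJ)/def2-SVP in the gas phase that comes to 17.1 kcal/mol.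

B: The standard state?

A: The harmonic treatment then has a barrier in free energy (harmonic, 1 M) above the reactant at its lowest located minimum at ωB97M-V/def2-TZVP//B3LYP-D3(BJ)/def2-SVP in the gas phase that comes to 18.0 kcal/mol. The treatment after Grimme has a barrier in free energy (low modes after Grimme, 1 M) above the reactant at its lowest located minimum at ωB97M-V/def2-TZVP//B3LYP-D3(BJ)/def2-SVP in the gas phase that comes to 17.1 kcal/mol.

B: Where does the step lead?

A: The path closes on a reaction energy in electronic energy between the minima at the two ends of the path at ωB97M-V/def2-TZVP//B3LYP-D3(BJ)/def2-SVP in the gas phase that comes to -0.1 kcal/mol. The geometry method has a reaction energy in electronic energy between the minima at the two ends of the path at B3LYP-D3(BJ)/def2-SVP in the gas phase that comes to -0.5 kcal/mol. Separate molecules show a reaction energy in electronic energy between the separate, relaxed molecules of the two sides at ωB97M-V/def2-TZVP//B3LYP-D3(BJ)/def2-SVP in the gas phase that comes to 1.2 kcal/mol. The blind forecast of 3.0 kcal/mol for the reaction energy in electronic energy between the separate, relaxed molecules of the two sides at ωB97M-V/def2-TZVP//B3LYP-D3(BJ)/def2-SVP in the gas phase was 1.8 kcal/mol too high, which counts as a hit.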